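What sits on or next to the reacting atoms in `c1ccc([C:6]([CH:8]=[CH2:2])=[CH2:4])cc1.O=[N+]([O-])[C:5]#[C:3]C(F)(F)F>>O=[N+]([O-])[C:5]1=[C:3](C(F)(F)F)[CH2:4][C:6](c2ccccc2)=[CH:8][CH2:2]1`? On the alkyne, C5 bears the nitro group and C3 bears the trifluoromethyl group. On the other partner, C2 and C4 are both methylene ends; C4 is attached to C6, which bears the phenyl group, and C2 is attached to C8, which bears only hydrogen. Two bonds form, C2-C5 and C4-C3, and a six-membered ring closes. C8-C6 rises to a double bond, while C2-C8 and C6-C4 drop to single bonds and C5-C3 drops from a triple to a double bond.

As drawn, from left to right, this step is a Diels-Alder reaction with an alkyne as the dienophile.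

What can the structures alone tell us about the energies? The forecaster reasoned that the nitro group and the trifluoromethyl group would make the alkyne an extremely electron-poor partner. It thought the phenyl group on C6 a mild donor. It judged the pairing strongly matched. The forecaster reasoned that bonding C2 to C5 would be the less preferred orientation, probably mistakenly, since this puts phenyl and nitro opposite each other in the new ring, as is usually preferred; from its premise it reasoned that this orientation would add something to the barrier. The forecaster reasoned that pi bonds would be traded for new sigma bonds, and it expected the step to release energy.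

Before any figure can be trusted, its terms have to be fixed: unless something else is named, an energy here is an electronic energy at ωB97M-V/def2-TZVP on geometries from B3LYP-D3(BJ)/def2-SVP in the gas phase and a barrier is counted from the separated molecules. The calculation assigns the step a barrier of 6.6 kcal/mol in electronic energy above the separated molecules at ωB97M-V/def2-TZVP//B3LYP-D3(BJ)/def2-SVP in the gas phase. The blind forecast of 12.0 kcal/mol for the barrier in electronic energy above the separated molecules at ωB97M-V/def2-TZVP//B3LYP-D3(BJ)/def2-SVP in the gas phase proved 5.4 kcal/mol too high.

What becomes of that barrier once zero-point energy is counted? The step then carries a barrier of 7.5 kcal/mol in electronic energy with zero-point energy above the separated molecules at ωB97M-V/def2-TZVP//B3LYP-D3(BJ)/def2-SVP in the gas phase. And in enthalpy? Here the step shows a barrier of 7.2 kcal/mol in enthalpy above the separated molecules at ωB97M-V/def2-TZVP//B3LYP-D3(BJ)/def2-SVP in the gas phase. Free energy is the next kind to ask about, and here the step faces a barrier of 20.9 kcal/mol in free energy (harmonic, 1 atm) above the separated molecules at ωB97M-V/def2-TZVP//B3LYP-D3(BJ)/def2-SVP in the gas phase. Does the handling of the low modes matter? Their treatment yields a barrier of 22.1 kcal/mol in free energy (low modes after Grimme, 1 atm) above the separated molecules at ωB97M-V/def2-TZVP//B3LYP-D3(BJ)/def2-SVP in the gas phase.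

One question remains: which standard state applies? The standard state for dissolved molecules is a fixed molar concentration, in place of a fixed gas pressure. That choice brings a barrier of 19.0 kcal/mol in free energy (harmonic, 1 M) above the separated molecules at ωB97M-V/def2-TZVP//B3LYP-D3(BJ)/def2-SVP in the gas phase. With the low modes treated as before, the step has a barrier of 20.2 kcal/mol in free energy (low modes after Grimme, 1 M) above the separated molecules at ωB97M-V/def2-TZVP//B3LYP-D3(BJ)/def2-SVP in the gas phase.

Where does the step lead? The path ends with a -80.2 kcal/mol reaction energy in electronic energy between the minima at the two ends of the path at B3LYP-D3(BJ)/def2-SVP in the gas phase. The calculation also shows a -81.0 kcal/mol reaction energy in electronic energy between the minima at the two ends of the path at ωB97M-V/def2-TZVP//B3LYP-D3(BJ)/def2-SVP in the gas phase. The separated molecules give a -87.3 kcal/mol reaction energy in electronic energy between the separate, relaxed molecules of the two sides at ωB97M-V/def2-TZVP//B3LYP-D3(BJ)/def2-SVP in the gas phase. The blind forecast of -45.0 kcal/mol for the reaction energy in electronic energy between the separate, relaxed molecules of the two sides at ωB97M-V/def2-TZVP//B3LYP-D3(BJ)/def2-SVP in the gas phase proved 42.3 kcal/mol too high.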